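I begin with the drawing and its groups: `COC(=O)[C:5]1=[CH:7]C[CH:2]=[CH:8]1.FC(F)[CH:4]=[O:9]>>COC(=O)[C:5]1=[CH:8][C@H:2]2C[C@@H:7]1[C@@H:4](C(F)F)[O:9]2`. The ester group sits on C5, and C5 is bonded to both C7 and C8. C7 and C2 are the two ends of the diene unit in the five-membered ring, and a methylene bridges them. The difluoromethyl group sits on C4, the aldehyde carbon, and O9 is its partner in the double bond.

The step drawn here, read from left to right, is a hetero-Diels-Alder reaction of a diene with a heterodienophile.

Two bonds form: C7-C4 and C2-O9. C4-O9 drops to a single bond. C7-C5 drops to a single bond, C8-C2 drops to a single bond, and C5-C8 rises to a double bond. The saddle point of this step is endo, and its reacting atoms form a ring of six.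

That is one saddle point, yet I have to decide what I mean by its barrier. Which kind of energy do I quote? How far does the number move with the kind of energy, with the level of theory, with the medium? I fix my reference now. The setting, unless another is named: electronic energy, ωB97M-V/def2-TZVP//B3LYP-D3(BJ)/def2-SVP, the gas phase, with a barrier measured from the separated molecules. The calculation gives this saddle point a barrier of 14.6 kcal/mol in electronic energy above the separated molecules at ωB97M-V/def2-TZVP//B3LYP-D3(BJ)/def2-SVP in the gas phase.

I start from that bare electronic energy and take one kind at a time. Zero-point energy comes in, and I write down a barrier of 16.7 kcal/mol in electronic energy with zero-point energy above the separated molecules at ωB97M-V/def2-TZVP//B3LYP-D3(BJ)/def2-SVP in the gas phase. Enthalpy is the next kind. The enthalpy of activation is the difference in heat content between the saddle point and the separated molecules, with zero-point and thermal energy counted in. For this step I note a barrier of 15.8 kcal/mol in enthalpy above the separated molecules at ωB97M-V/def2-TZVP//B3LYP-D3(BJ)/def2-SVP in the gas phase. Free energy comes next, and the harmonic treatment gives a barrier of 30.5 kcal/mol in free energy (harmonic, 1 atm) above the separated molecules at ωB97M-V/def2-TZVP//B3LYP-D3(BJ)/def2-SVP in the gas phase. With the low modes after Grimme I have a barrier of 31.1 kcal/mol in free energy (low modes after Grimme, 1 atm) above the separated molecules at ωB97M-V/def2-TZVP//B3LYP-D3(BJ)/def2-SVP in the gas phase. I switch the standard state and go back to the harmonic treatment, which gives a barrier of 28.6 kcal/mol in free energy (harmonic, 1 M) above the separated molecules at ωB97M-V/def2-TZVP//B3LYP-D3(BJ)/def2-SVP in the gas phase. The low modes after Grimme at that standard state give a barrier of 29.2 kcal/mol in free energy (low modes after Grimme, 1 M) above the separated molecules at ωB97M-V/def2-TZVP//B3LYP-D3(BJ)/def2-SVP in the gas phase.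

Now the geometries stay and the level changes. With the saddle point and the minima on both sides kept as optimised at B3LYP-D3(BJ)/def2-SVP, the barrier in electronic energy above the separated molecules in the gas phase comes to 9.5 kcal/mol at B3LYP-D3(BJ)/def2-SVP, 8.7 kcal/mol at B3LYP-D3(BJ)/6-31G(d), 15.3 kcal/mol at M06-2X/def2-TZVP and 14.6 kcal/mol at ωB97M-V/def2-TZVP. I take the shifts against the geometry's own level one at a time. From B3LYP-D3(BJ)/def2-SVP to M06-2X/def2-TZVP//B3LYP-D3(BJ)/def2-SVP the barrier, counted from the separated molecules, rises by 5.8 kcal/mol; both barriers are in electronic energy in the gas phase. From B3LYP-D3(BJ)/def2-SVP to B3LYP-D3(BJ)/6-31G(d)//B3LYP-D3(BJ)/def2-SVP the barrier, counted from the separated molecules, moves by 0.8 kcal/mol: the two values count as about the same; both barriers are in electronic energy in the gas phase.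

The medium comes last. At B3LYP-D3(BJ)/def2-SVP, in electronic energy, a conductor-like polarizable continuum model of acetonitrile in place of the gas phase moves the barrier, counted from the separated molecules, by 0.2 kcal/mol: the two values count as about the same. I stay with that solvent once more. At B3LYP-D3(BJ)/def2-SVP, in electronic energy, the SMD (solvation model based on density) continuum model of acetonitrile in place of the gas phase moves the barrier, counted from the separated molecules, by 0.3 kcal/mol: the two values count as about the same. Then I turn to the other solvent. At B3LYP-D3(BJ)/def2-SVP, in electronic energy, a conductor-like polarizable continuum model of toluene in place of the gas phase moves the barrier, counted from the separated molecules, by 0.1 kcal/mol: the two values count as about the same. I stay with that solvent once more. At B3LYP-D3(BJ)/def2-SVP, in electronic energy, the SMD (solvation model based on density) continuum model of toluene in place of the gas phase moves the barrier, counted from the separated molecules, by 0.6 kcal/mol: the two values count as about the same.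

Where does the step lead? The step has a reaction energy of -8.5 kcal/mol in electronic energy between the minima at the two ends of the path at B3LYP-D3(BJ)/def2-SVP in the gas phase. The step shows a reaction energy of -12.7 kcal/mol in electronic energy between the minima at the two ends of the path at ωB97M-V/def2-TZVP//B3LYP-D3(BJ)/def2-SVP in the gas phase.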